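`O=[S@:1]1[O:2][CH2:9][CH:7]=[CH:3][C@H:5]1C1CCCC1`

The reacting atoms at the saddle point of this step form a ring of six: S1, O2, C9, C7, C3 and C5. The reaction as drawn is `O=[S@:1]1[O:2][CH2:9][CH:7]=[CH:3][C@H:5]1C1CCCC1>>O=[S:1]=[O:2].C1CCC(/[CH:5]=[CH:3]/[CH:7]=[CH2:9])C1`. As drawn, from left to right, this step is a retro-hetero-Diels-Alder loss of sulfur dioxide from a sultine to a diene.

Read from the structures, C5-S1 and C9-O2 break. C5-C3 rises to a double bond, C7-C9 rises to a double bond, O2-S1 rises to a double bond, and C3-C7 drops to a single bond. C5 carries the cyclopentyl group on both sides.

The saddle point and the minima on both sides were optimised at B3LYP-D3(BJ)/def2-SVP, and every other level is a single point on those geometries. What has to be known before anyone quotes a barrier for this step? How high does the saddle point stand at each level, what separates the two sides at each level, and how far does each barrier lie from the one at the level of the geometry?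

The level is B3LYP-D3(BJ)/def2-SVP in the gas phase and the energies are given in electronic energy, unless something else is named; a barrier is counted from the reactant at its lowest located minimum. The climb to the saddle point comes out as a barrier of 20.3 kcal/mol in electronic energy above the reactant at its lowest located minimum at B3LYP-D3(BJ)/def2-SVP in the gas phase. Is that figure tied to its basis set? A single point with a second basis set brings a barrier of 18.9 kcal/mol in electronic energy above the reactant at its lowest located minimum at B3LYP-D3(BJ)/6-31G(d)//B3LYP-D3(BJ)/def2-SVP in the gas phase. What of a second functional on the original basis set? Here the calculation has a barrier of 25.6 kcal/mol in electronic energy above the reactant at its lowest located minimum at PBE0-D3(BJ)/def2-SVP//B3LYP-D3(BJ)/def2-SVP in the gas phase. And where functional and basis set both differ? The remaining single point yields a barrier of 27.1 kcal/mol in electronic energy above the reactant at its lowest located minimum at M06-2X/6-311+G(d,p)//B3LYP-D3(BJ)/def2-SVP in the gas phase.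

Now the reaction energies, taken in the same order. The two ends of the step stand apart by a 15.4 kcal/mol reaction energy in electronic energy between the separate, relaxed molecules of the two sides at B3LYP-D3(BJ)/def2-SVP in the gas phase. The second entry is a 12.9 kcal/mol reaction energy in electronic energy between the separate, relaxed molecules of the two sides at B3LYP-D3(BJ)/6-31G(d)//B3LYP-D3(BJ)/def2-SVP in the gas phase. Next stands a 22.4 kcal/mol reaction energy in electronic energy between the separate, relaxed molecules of the two sides at PBE0-D3(BJ)/def2-SVP//B3LYP-D3(BJ)/def2-SVP in the gas phase. The sequence closes with a 17.7 kcal/mol reaction energy in electronic energy between the separate, relaxed molecules of the two sides at M06-2X/6-311+G(d,p)//B3LYP-D3(BJ)/def2-SVP in the gas phase.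

How far, then, does each barrier lie from the one at the level of the geometry? The check begins with the second basis set: set against B3LYP-D3(BJ)/def2-SVP, B3LYP-D3(BJ)/6-31G(d)//B3LYP-D3(BJ)/def2-SVP lowers the barrier, counted from the reactant at its lowest located minimum, by 1.4 kcal/mol, both in electronic energy in the gas phase. The second functional comes under the same scrutiny: set against B3LYP-D3(BJ)/def2-SVP, PBE0-D3(BJ)/def2-SVP//B3LYP-D3(BJ)/def2-SVP raises the barrier, counted from the reactant at its lowest located minimum, by 5.3 kcal/mol, both in electronic energy in the gas phase. The remaining single point gets the same question: set against B3LYP-D3(BJ)/def2-SVP, M06-2X/6-311+G(d,p)//B3LYP-D3(BJ)/def2-SVP raises the barrier, counted from the reactant at its lowest located minimum, by 6.8 kcal/mol, both in electronic energy in the gas phase. Outside that comparison, ωB97M-V/def2-TZVP, which benchmarks usually find more accurate, gives this step a barrier of 24.6 kcal/mol and a reaction energy of +7.5 kcal/mol on the same geometries.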